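Bonds to make and break in `C[S:9]C.Fc1cc(F)cc([C:2](=[O:3])[O:7][OH:8])c1>>C[S:9](C)=[O:8].Fc1cc(F)cc([C:2]([OH:3])=[O:7])c1`: S9-O8 and H8-O3 form, O8-H8 and O8-O7 break. The step drawn here, read from left to right, is an oxidation of a sulfide or thiophene at sulfur by a peracid. Notes on who is who. The sulfide is `C[S:9]C`, dimethyl sulfide: S9 sits between two methyl carbons, neutral, with no bond to oxygen and no bond to hydrogen. Neither methyl group takes part in any bond change. The peracid is `Fc1cc(F)cc([C:2](=[O:3])[O:7][OH:8])c1`. Reading outward from the ring: a ring carbon carries C2, C2 has a double bond to O3 and a single bond to O7, O7 is joined to O8, and O8 carries H8. That makes an open chain of C2, O7, O8 and H8, with O3 on C2 as the carbonyl oxygen. The benzene ring has six carbons and two fluorine atoms, each meta to the ring carbon that holds C2, and none of these atoms appears among the changes. O8 is the atom handed over: it loses O7 and H8 and gains S9. H8 stays within the acid, passing from O8 to O3. Around C2 the two carbon-oxygen bonds swap roles: O7-C2 rises to a double bond and C2-O3 drops to a single bond. New in the products: a sulfur-oxygen double bond at S9, in `CS(C)=O`, and a carboxylic acid group at C2, in `[O:7]=[C:2]([OH:3])c1cc(F)cc(F)c1`, with O7 as its carbonyl oxygen and O3 as its hydroxyl oxygen. The geometries come from B3LYP-D3(BJ)/def2-SVP; the barriers, electronic energies in the gas phase, count from the separated molecules. From B3LYP-D3(BJ)/def2-SVP to B3LYP-D3(BJ)/def2-TZVP this step's barrier goes from 2.1 kcal/mol to 2.0 kcal/mol: by -0.1 kcal/mol. Over 56 steps of the class, computed alike, that change has a median of +0.6 kcal/mol; its middle eight tenths run from -0.8 kcal/mol to +2.1 kcal/mol: this step lies inside that span. The barrier at B3LYP-D3(BJ)/def2-SVP with the class's median added came within 1.5 kcal/mol of the barrier at B3LYP-D3(BJ)/def2-TZVP in eight of ten or more of these steps: allow for as much on a next step of the class. For this step too the sum came within the allowance: 2.7 kcal/mol, 0.7 kcal/mol from its barrier at B3LYP-D3(BJ)/def2-TZVP.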